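On seeing the two structures, the forecaster thought of an insertion that would run through one four-centred arrangement, with nothing to split the work into separate ionic steps. The forecaster reasoned that swapping a single bond across a multiple bond in such a tight ring would be an awkward thing for the orbitals. It reasoned that the methyl groups on the alkyne carbons would polarise the triple bond only weakly and, mistakenly, that they would do nothing to steady any charge, when in fact a methyl group helps to steady positive charge on the carbon that bears it. The forecaster argued that the central carbon of the other molecule would be tied firmly to its three nitrogens, so that the amino group should be reluctant to leave. From these thoughts a high barrier was expected. The forecaster pictured the new carbon-carbon bond as partly made at the saddle point, and it pictured the old carbon-nitrogen bond as stretched a good way but still present. Bond making and bond breaking should then be in balance, and the forecaster concluded that the transition state would be central.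

Let us put the reaction on the board, `N=[C:5](N)[NH2:7].C[C:1]#[C:4]C>>[H]/N=[C:5](N)/[C:1](C)=[C:4](/C)[NH2:7]`, and fix our names: partner A is `N=[C:5](N)[NH2:7]`, which bears C5 and N7, and partner B is `C[C:1]#[C:4]C`, which bears C1 and C4. Reading the drawing, C1-C5 forms, C4-N7 forms and C5-N7 breaks, and the reacting atoms close a ring of four atoms at the transition state.

We go to the geometry. For the carbon-carbon contact the optimised saddle point has C1-C5 at 1.84 Å at the transition state, on its way to C1-C5 at 1.47 Å at the product end of the path. The blind forecast of 2.05 Å for C1-C5 at the transition state was 0.21 Å too long. Now the bond that has to go. We find C5-N7 at 1.39 Å at the reactant end of the path, and then C5-N7 at 1.52 Å at the transition state. On that distance, the forecast of 1.95 Å for C5-N7 was 0.43 Å too long. The amino nitrogen sits between its old carbon and its new one, and C4-N7 at the transition state, 1.97 Å, is longer than C5-N7, 1.52 Å.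

How high does this four-membered arrangement lie? We need a convention here: what follows is electronic energy at ωB97M-V/def2-TZVP on geometries from B3LYP-D3(BJ)/def2-SVP in the gas phase wherever nothing else is named, with each barrier counted from the separated molecules. We can ask what each molecule pays to reach its shape at the saddle point, and the electronic distortion energy of partner B at B3LYP-D3(BJ)/def2-SVP in the gas phase, 19.1 kcal/mol, is smaller than that of partner A, 33.0 kcal/mol. Beside these two costs stands an electronic interaction energy of 5.7 kcal/mol between the two distorted partners at the transition state at B3LYP-D3(BJ)/def2-SVP in the gas phase. As a check on the method, keeping the structures of the saddle point and of the minima on both sides as B3LYP-D3(BJ)/def2-SVP gave them, the barrier in electronic energy above the separated molecules in the gas phase is 57.9 kcal/mol at B3LYP-D3(BJ)/def2-SVP, 64.8 kcal/mol at M06-2X/def2-TZVP and 62.5 kcal/mol at ωB97M-V/def2-TZVP. Concerning the height, the blind forecast of 62.0 kcal/mol for the barrier in electronic energy above the separated molecules at ωB97M-V/def2-TZVP//B3LYP-D3(BJ)/def2-SVP in the gas phase was 0.5 kcal/mol too low, which counts as a hit.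

What remains is where along the path the saddle point lies. A word on terms: by bond order is meant the Wiberg bond order in the IAO basis, by charge the IAO charge, at B3LYP-D3(BJ)/def2-SVP. In the calculation, C1-C5 has covered 44% of the way to its product bond order at the transition state, C4-N7 has covered 31% of the way to its product bond order and C5-N7 has covered 23% of the way to its product bond order. The alkyne keeps a C1-C4 bond order of 2.11. Between the molecules we see a shift of charge: partner B has given up 0.08 e of charge at the transition state. Over the whole ring, the three forming and breaking bonds have made 33% of their change in bond order on average at the transition state. The blind forecast that the transition state would be central does not hold: the saddle point is early.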